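The new bond in `COC(=O)C[C-:1]([CH:6]=[CH2:7])[N+:2](C)=[CH2:8]>>COC(=O)C[C:1]1=[CH:6][CH2:7][CH2:8][N:2]1C` is C8-C7, between the two methylene ends of the reactant; N2-C8 drops to a single bond, and C6-C7 drops to a single bond. As drawn, from left to right, this step is a 1,5-electrocyclisation of a C-vinyl azomethine ylide. The molecule on the left is an open chain with formal charges on two bonded atoms: C1 bears the minus charge and N2 the plus charge. C1 is bonded to N2, to C6 of the vinyl group, and to a methylene carbon that leads on to a methyl ester. N2 carries a methyl group and is double-bonded to C8, which has two hydrogens. C6 has one hydrogen and is double-bonded to C7, which has two hydrogens. The molecule on the right is neutral and contains a five-membered ring made up of C1, C6, C7, C8 and N2. C1-C6 rises to a double bond inside this ring. Each of C7 and C8 has two ring neighbours and two hydrogens, and N2 is joined by single bonds to three carbons: C1, C8 and its methyl group.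

The two levels differ in how the energy is computed, not in the structures: the geometries are those of B3LYP-D3(BJ)/def2-SVP; a reaction energy is the difference between the reactant and the product, each at its lowest located minimum; the comparison is of electronic energies in the gas phase. At M06-2X/def2-TZVP this step's reaction energy is -42.9 kcal/mol; at ωB97M-V/def2-TZVP it is -46.8 kcal/mol: a shift of -3.9 kcal/mol. In this class, with 124 steps counted, the median shift is -3.5 kcal/mol, with eight of ten between -4.4 kcal/mol and -2.1 kcal/mol; this step, one of those counted, lies inside that span. With a further step of this class in hand, the reaction energy at ωB97M-V/def2-TZVP is estimated as the one at M06-2X/def2-TZVP less 3.5 kcal/mol, allowing 1.4 kcal/mol, that span's farthest reach from its median; such a margin covers the move from one level to the other and says nothing of the error left at the second. For this step the rule yields -42.9 kcal/mol less 3.5 kcal/mol, that is -46.4 kcal/mol, where ωB97M-V/def2-TZVP gives -46.8 kcal/mol; the difference, 0.4 kcal/mol, is inside the margin.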